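`C/[N:2]=[C:1](/N)[C@H:6](C)[C:3](C)=O`

Look at the labels C1, C3, C6 and N2 in `C/[N:2]=[C:1](/N)[C@H:6](C)[C:3](C)=O>>C[N:2]1[C@:1](N)([C:3](C)=O)[C@H:6]1C`: which bonds between them have to be made, and which have to be broken? A carbon-carbon bond forms, a carbon-nitrogen bond forms, a carbon-carbon bond breaks and a carbon-nitrogen double bond becomes a single bond: this step and the other members of its class, steps that start from one molecule, taken from a public data set and computed anew, share this pattern of bonds. For the class it counts which bonds change and which of them share an atom, nothing else in the molecule; no member has more than 10 non-hydrogen atoms.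

What is the reactant? It is an amidine: C1 carries an amino group, is joined to N2 by a double bond, and is bonded to C6. N2 carries a methyl group. C6 bears one hydrogen and a methyl group, and it also carries the acetyl group, whose carbonyl carbon is C3, with its oxygen and its own methyl group. Where does the change fall? C6-C3 breaks and C1-C3 forms, which carries the acetyl group from C6 to C1. C6-N2 forms, and C1-N2 drops to a single bond. At the saddle point the reacting atoms C1, C3, C6 and N2 form a ring of four atoms. What is new in the product `C[C:3](=O)[C@:1]1(N)[C@@H:6](C)[N:2]1C`? It holds an aziridine, a ring of three atoms: N2, C1 and C6. In that ring C1 bears the amino group and the acetyl group.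

Both barriers are electronic energies in the gas phase, counted from the minimum at the reactant end of the path, on geometries from B3LYP-D3(BJ)/def2-SVP. This step's barrier is 91.6 kcal/mol at B3LYP-D3(BJ)/def2-SVP and 89.5 kcal/mol at ωB97M-V/def2-TZVP: it moves by -2.1 kcal/mol. In its class, 101 steps computed alike, the same change comes to -0.3 kcal/mol in the median and to between -3.8 kcal/mol and +4.2 kcal/mol in eight of ten: this step lies inside that span. In the median the class hardly moves, by -0.3 kcal/mol: what matters is the allowance; for a next step computed alike expect the barrier at ωB97M-V/def2-TZVP within 4.5 kcal/mol of its barrier at B3LYP-D3(BJ)/def2-SVP plus the class's median: eight of ten or more of the counted steps lay inside. This step's own barriers, 91.6 kcal/mol at B3LYP-D3(BJ)/def2-SVP and 89.5 kcal/mol at ωB97M-V/def2-TZVP, differ by 2.1 kcal/mol; with the median added the sum reads 91.3 kcal/mol and misses by 1.8 kcal/mol: within the allowance. This step is one of the 101 steps counted.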